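Here is the reaction on the board: `CO[C@H:3]1[C:9](=O)[CH:2]=[C:5]1c1ccc(C#N)cc1>>CO/[CH:3]=[C:5](/c1ccc(C#N)cc1)[CH:2]=[C:9]=O`. What sits on the atoms that react? C3 carries a methoxy group and one hydrogen, and it is the one stereocentre of the reactant. C5 carries a para-cyanophenyl ring. C9 is the carbonyl carbon, and C2, between C9 and C5, carries just a hydrogen.

Now count the ring. C3, C9, C2 and C5 close a four-membered ring, a cyclobutenone, with its ring double bond between C2 and C5. What has become of that ring on the right-hand side? It is gone: you now have an open chain that runs from C3 through C5 and C2 to C9, and C9 ends in the carbonyl oxygen. Which bond has gone? Compare the neighbours: C3 and C9 are bonded on the left and unbonded on the right. So C9-C3 breaks, and this step forms no new bond between atoms that were apart.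

What happens to the other three ring links? C5-C3 rises to a double bond, with the methoxy group at one end and the aryl group at the other. C2-C5 drops to a single bond. C9-C2 rises to a double bond, so C9 has two double bonds, one to C2 and one to oxygen, and the product is a vinylketene. On the right, C3 has one hydrogen, one oxygen and a double bond to C5, so its stereocentre is gone. Neither side bears a formal charge, and the two structures are isomers.

How high is the barrier to this ring opening?

No structure was relaxed in a solvent: each number there rests on single points at the gas-phase geometries and is set against the gas phase; energies are electronic, at B3LYP-D3(BJ)/def2-SVP, the barrier counted from the minimum at the reactant end of the path; 0.5 kcal/mol or less counts as about the same. The calculation gives a barrier of 32.8 kcal/mol in the gas phase. The bond that breaks in this step joins the carbonyl carbon to the carbon that bears the methoxy group. In the conductor-like model acetonitrile raises the barrier by 1.0 kcal/mol and toluene raises it by 0.6 kcal/mol. The cyano group stays on the aryl ring, outside the atoms that change their bonds. In SMD acetonitrile raises the barrier by 1.3 kcal/mol and toluene raises it by 0.9 kcal/mol. For each solvent the two continuum models, the conductor-like one and SMD, give barriers within 0.5 kcal/mol of each other. By charge is meant the IAO charge. The labelled atoms are C3, C9, C2 and C5, the ring carbons of the reactant as drawn: C9-C3 breaks, C9-C2 and C5-C3 each rise to a double bond, and C2-C5 drops to a single bond. Signs aside, the labelled atoms bear about as much charge at the transition state as at the reactant end of the path. Take 100 steps computed alike whose labelled atoms bear about as much charge, signs aside, at the transition state: acetonitrile in the conductor-like model lowers the barrier in 51 of them, leaves it about the same in 33 and raises it in 16; this step is among the 16 with the higher barrier; in SMD acetonitrile raises this step's barrier.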